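In the pyrone `O=c1[cH:1][c:7](C(F)(F)F)[cH:2][cH:8]o1`, C8 is bonded to the ring oxygen, C1 sits next to the lactone carbonyl carbon, and C7, the neighbour of C1, carries the trifluoromethyl group. In the alkyne `[CH:6]#[C:5]C(C)=O`, C5 bears the acetyl group and C6 is the terminal carbon. Two bonds form, C1-C6 and C8-C5, and the product is a bridged bicyclic lactone. C7-C2 rises to a double bond, while C1-C7 and C2-C8 each drop to a single bond, and C6-C5 ends as a double bond.

The forecaster reasoned that the lactone and the trifluoromethyl group would lower the donating orbital of the ring. It reasoned that the acetyl group would leave the alkyne electron-poor as well, and it concluded that neither partner would activate the other strongly. The ring would also have to give up the delocalization of a planar conjugated lactone, and that loss was expected to raise the barrier above that of an ordinary diene. Trading the triple bond and two double bonds for a ring with two new single bonds should be strongly favourable in itself. The lost conjugation of the pyrone and the bicyclic bridge should take back a large share of that gain. The net reaction should stay clearly downhill, but it should not be dramatically downhill.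

From here on, energies are given in electronic energy at ωB97M-V/def2-TZVP//B3LYP-D3(BJ)/def2-SVP in the gas phase, unless something else is named, and a barrier is counted from the separated molecules. The calculation finds a barrier in electronic energy above the separated molecules at ωB97M-V/def2-TZVP//B3LYP-D3(BJ)/def2-SVP in the gas phase that comes to 18.5 kcal/mol. The blind forecast of 27.0 kcal/mol for the barrier in electronic energy above the separated molecules at ωB97M-V/def2-TZVP//B3LYP-D3(BJ)/def2-SVP in the gas phase lies 8.5 kcal/mol over the calculated value. For the whole step, the two sides are separated by a -46.4 kcal/mol reaction energy in electronic energy between the separate, relaxed molecules of the two sides at ωB97M-V/def2-TZVP//B3LYP-D3(BJ)/def2-SVP in the gas phase. The blind forecast of -19.0 kcal/mol for the reaction energy in electronic energy between the separate, relaxed molecules of the two sides at ωB97M-V/def2-TZVP//B3LYP-D3(BJ)/def2-SVP in the gas phase lies 27.4 kcal/mol over the calculated value.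

The next question is which kind of energy a barrier is quoted in. With zero-point energy the saddle point stands at a barrier in electronic energy with zero-point energy above the separated molecules at ωB97M-V/def2-TZVP//B3LYP-D3(BJ)/def2-SVP in the gas phase that comes to 19.2 kcal/mol. The enthalpy scale has a barrier in enthalpy above the separated molecules at ωB97M-V/def2-TZVP//B3LYP-D3(BJ)/def2-SVP in the gas phase that comes to 18.9 kcal/mol. The free energy of activation is the Gibbs free energy of the saddle point minus that of the separated molecules, at a stated temperature and standard state. The harmonic treatment yields a barrier in free energy (harmonic, 1 atm) above the separated molecules at ωB97M-V/def2-TZVP//B3LYP-D3(BJ)/def2-SVP in the gas phase that comes to 31.8 kcal/mol. Treating the low modes after Grimme leads to a barrier in free energy (low modes after Grimme, 1 atm) above the separated molecules at ωB97M-V/def2-TZVP//B3LYP-D3(BJ)/def2-SVP in the gas phase that comes to 32.9 kcal/mol. A change of standard state turns the harmonic figure into a barrier in free energy (harmonic, 1 M) above the separated molecules at ωB97M-V/def2-TZVP//B3LYP-D3(BJ)/def2-SVP in the gas phase that comes to 29.9 kcal/mol. With the low modes after Grimme and that standard state, the step has a barrier in free energy (low modes after Grimme, 1 M) above the separated molecules at ωB97M-V/def2-TZVP//B3LYP-D3(BJ)/def2-SVP in the gas phase that comes to 31.0 kcal/mol.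

The geometries can also stay fixed while the method changes: with the saddle point and the minima on both sides kept as optimised at B3LYP-D3(BJ)/def2-SVP, the barrier in electronic energy above the separated molecules in the gas phase comes to 13.8 kcal/mol at B3LYP-D3(BJ)/def2-SVP, 17.1 kcal/mol at B3LYP-D3(BJ)/def2-TZVP, 17.0 kcal/mol at M06-2X/6-311+G(d,p), 13.6 kcal/mol at PBE0-D3(BJ)/def2-TZVP and 18.5 kcal/mol at ωB97M-V/def2-TZVP. Taken one at a time, set against B3LYP-D3(BJ)/def2-SVP, B3LYP-D3(BJ)/def2-TZVP//B3LYP-D3(BJ)/def2-SVP raises the barrier, counted from the separated molecules, by 3.3 kcal/mol, both in electronic energy in the gas phase. Next, set against B3LYP-D3(BJ)/def2-SVP, M06-2X/6-311+G(d,p)//B3LYP-D3(BJ)/def2-SVP raises the barrier, counted from the separated molecules, by 3.1 kcal/mol, both in electronic energy in the gas phase. Finally, set against B3LYP-D3(BJ)/def2-SVP, PBE0-D3(BJ)/def2-TZVP//B3LYP-D3(BJ)/def2-SVP moves the barrier, counted from the separated molecules, by 0.3 kcal/mol, which counts as about the same, both in electronic energy in the gas phase.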